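Question: in the step `C[C:7](O)([C-:1]=[NH2+:3])[OH:5]>>C/[C:7](O)=[C:1](/[OH:5])[NH2:3]`, which bonds change, how high is the barrier, where does the transition state lie, and how do the carbon-oxygen bonds proceed along the path?

At the reactant end of the path, C7 carries a methyl group, two hydroxyl groups and C1. The oxygen of one of these hydroxyl groups is labelled O5. C1 is bonded to C7 and, by a double bond, to N3. N3 carries two hydrogens and a formal positive charge, and C1 carries a formal negative charge, so the two charges cancel. C1 has no oxygen attached at this end.

In the drawn product, O5 is bonded to C1, and C7 keeps its methyl group and its other hydroxyl group. The drawing shows no formal charges, and N3 now belongs to an amino group on C1. Four bonds are therefore involved. C1-O5 forms and C7-O5 breaks, so the hydroxyl group passes between two neighbouring carbons. C1-N3 drops to a single bond, and C1-C7 rises to a double bond.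

Three questions are open. How high is the barrier to this shift of O5? Where on the path does the transition state lie? And do C1-O5 and C7-O5 change together or one after the other?

Unless something else is named, an energy here is an electronic energy at B3LYP-D3(BJ)/def2-SVP in the gas phase, and a barrier is counted from the minimum at the reactant end of the path. Throughout, bond orders are Wiberg bond orders in the IAO basis. The two distances to watch are those from O5 to its two carbons. On the computed path, at 2% of the stretch of the path in which the bonds change the electronic energy at B3LYP-D3(BJ)/def2-SVP in the gas phase is 11.2 kcal/mol above the minimum at the reactant end of the path, with C1-O5 at 2.19 Å (bond order 0.10), C7-O5 at 1.44 Å (0.91).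

The next place to look at is the saddle point. Three of the four labelled atoms, C1, C7 and O5, form a ring there, and C1-N3 lies outside it. The transition state lies at 65% of the stretch of the path in which the bonds change, and judged by how far the bond changes have come, the transition state is late. The two carbon-oxygen bonds in this ring are the thing to look at now. At 65% of the stretch of the path in which the bonds change the electronic energy at B3LYP-D3(BJ)/def2-SVP in the gas phase is 45.7 kcal/mol above the minimum at the reactant end of the path, with C1-O5 at 1.69 Å (bond order 0.61), C7-O5 at 1.92 Å (0.37).

Now the height of the saddle point. The climb comes out as a barrier in electronic energy above the minimum at the reactant end of the path at B3LYP-D3(BJ)/def2-SVP in the gas phase that comes to 45.7 kcal/mol. Beside it stands a barrier in electronic energy above the minimum at the reactant end of the path at ωB97M-V/def2-TZVP//B3LYP-D3(BJ)/def2-SVP in the gas phase that comes to 47.1 kcal/mol.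

Next comes the course of the two carbon-oxygen bonds. C1-O5 reaches half of its change at 58% of the stretch of the path in which the bonds change, and C7-O5 reaches half of its change at 55% of that stretch. As for the energy profile, the path has a single stage.

Past the saddle point, the same two bonds are again the ones to look at. At 96% of the stretch of the path in which the bonds change the electronic energy at B3LYP-D3(BJ)/def2-SVP in the gas phase is 29.6 kcal/mol above the minimum at the reactant end of the path, with C1-O5 at 1.48 Å (bond order 0.88), C7-O5 at 2.16 Å (0.08). At 96% of that stretch the path is not yet at its end: the energy there lies 51.5 kcal/mol above the minimum at the product end of the path. The calculation gives the step a reaction energy in electronic energy between the minima at the two ends of the path at B3LYP-D3(BJ)/def2-SVP in the gas phase that comes to -21.9 kcal/mol.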